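What is the barrier of the step `C/[N:7]=[CH:8]/[CH:9]=[CH:1]\[O:4][Si:6](C)(C)C1CC1>>C[N:7](/[CH:8]=[CH:9]\[CH:1]=[O:4])[Si:6](C)(C)C1CC1`, and what is to be allowed for on a next step of its class?

The bond N7-Si6 has to be made and the bond O4-Si6 has to be broken. The step drawn here, read from left to right, is a 1,5-shift of a silyl group from oxygen to nitrogen. The reactant is an open chain that runs from N7 through C8, C9 and C1 to O4, with Si6 at its end. N7 carries a methyl group and is doubly bonded to C8; C8 is singly bonded to C9, C9 is doubly bonded to C1, and C1 is singly bonded to O4. C8, C9 and C1 each carry one hydrogen, and C8 and O4 are drawn cis across the C9-C1 double bond. Si6 bears two methyl groups and a cyclopropyl group besides O4. In the step, N7-C8 drops to a single bond, C8-C9 rises to a double bond, C9-C1 drops to a single bond and C1-O4 rises to a double bond. In the product, N7 is an amine nitrogen bearing the methyl group, C8 and Si6, and O4 is the oxygen of an aldehyde group at C1, bonded to no other atom.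

Counted from the reactant at its lowest located minimum: electronic energies, gas phase, geometries from B3LYP-D3(BJ)/def2-SVP throughout. The barrier of this step: 10.6 kcal/mol at B3LYP-D3(BJ)/def2-SVP; 14.4 kcal/mol at B3LYP-D3(BJ)/def2-TZVP; the move, +3.8 kcal/mol. The class's own record, 64 steps computed alike: a median move of +1.1 kcal/mol, eight of ten from +0.7 kcal/mol to +3.0 kcal/mol: this step lies over the upper end of that span. The class's median move, +1.1 kcal/mol, is smaller than the allowance, so it is the allowance that counts; for a next step of this class computed alike, add the class's median to its barrier at B3LYP-D3(BJ)/def2-SVP and allow 1.9 kcal/mol either way for the barrier at B3LYP-D3(BJ)/def2-TZVP: eight of ten or more of the counted steps lay inside. Left as it stands, this step's 10.6 kcal/mol at B3LYP-D3(BJ)/def2-SVP lies 3.8 kcal/mol from its barrier at B3LYP-D3(BJ)/def2-TZVP; adding the median gives 11.7 kcal/mol and leaves 2.7 kcal/mol: outside the allowance. The 64 steps counted include this step.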